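`Br[C:6]1=[CH:1][CH:2]=[CH:8][C@@H:5]1[SiH3:4]`

Reading the drawing, C5 is the carbon to look at: it is the one saturated carbon of the ring, and it carries the silyl group and one hydrogen. The silyl group is a plain one, the silicon atom Si4 with three hydrogens on it. On one side of C5 stands C6, which carries the bromine. On the other side stands C8, a ring carbon with one hydrogen. The remaining two ring carbons, C1 and C2, carry one hydrogen each, and C1 is the neighbour of C6.

The starting material, `[SiH3][C@H]1C=CC=C1Br`, is a five-membered carbon ring with two double bonds. With its atoms labelled it is `Br[C:6]1=[CH:1][CH:2]=[CH:8][C@@H:5]1[SiH3:4]`. The whole change, drawn with the same labels, is `Br[C:6]1=[CH:1][CH:2]=[CH:8][C@@H:5]1[SiH3:4]>>Br[C:6]1=[CH:5][C@@H:8]([SiH3:4])[CH:2]=[CH:1]1`.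

The silyl group moves from C5 to the neighbouring ring carbon C8. Si4-C8 forms as a new bond, and Si4-C5 breaks. The double bonds of the ring move as well. C5-C6 rises to a double bond, and C2-C1 rises to a double bond. C8-C2 drops to a single bond, and C1-C6 drops to a single bond.

The product, `[SiH3:4][C@H:8]1[CH:2]=[CH:1][C:6](Br)=[CH:5]1`, is again a five-membered carbon ring with two double bonds. Its saturated carbon is now C8, which carries the silyl group and its own hydrogen. C5 is now a doubly bonded ring carbon. The ring itself stays whole, and the bromine and every ring hydrogen stay on the carbons that carried them. In the starting material the carbon with silicon on it and the carbon with bromine on it are direct neighbours; in the product C5 stands between them.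

A card of this reaction's class is counted over 43 reactions that we have computed ourselves, each with a path that joins its two ends; each is, as drawn, a [1,5]-sigmatropic shift of a silyl group around a cyclopentadiene ring; all of them are computed here along the path that moves the silyl group from the saturated ring carbon to the neighbouring ring carbon on the side away from the ring's other group, and start from a 5-(dimethylsilyl)cyclopentadiene with a group at position 1, a 5-silylcyclopentadiene with a group at position 1 or a 5-(trimethylsilyl)cyclopentadiene with a group at position 1. Energies are electronic energies at ωB97M-V/def2-TZVP//B3LYP-D3(BJ)/def2-SVP in the gas phase; a barrier counts from the minimum at the reactant end of the path. The card's barriers have a median of 12.8 kcal/mol; eight of ten lie between 12.3 kcal/mol and 14.3 kcal/mol. The card's test on itself: each member is left out in turn and given the median of the others; the mean absolute error is 0.7 kcal/mol, and 91% of the estimates lie within two kcal/mol. For this reaction the estimate, the median of the other members, is 12.8 kcal/mol. The barrier from the calculation itself is 13.2 kcal/mol. Among the card's barriers this one lies inside the span that holds eight of ten. The estimate came out 0.4 kcal/mol too low, a miss about as large as the card's mean error of 0.7 kcal/mol. At the saddle point, Si4-C8: between 2.14 Å and 2.20 Å in eight of ten of the card's reactions, 2.15 Å by the card's estimate, 2.16 Å in the calculation; Si4-C5: between 2.14 Å and 2.19 Å in eight of ten of the card's reactions, 2.16 Å by the card's estimate, 2.15 Å in the calculation. Judged by how far the bond changes have come, the transition state is central.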